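Look first at what sits around the reacting atoms. In the azide `N#CC[N:2]=[N+:1]=[N-:7]`, N2 carries a methylene group that bears a cyano group, N1 is the central nitrogen, and N7 is the free end. In the alkene `C/[CH:6]=[CH:8]/CO`, C6 carries a methyl group and C8 a hydroxymethyl group, on opposite sides of the double bond. What has to happen? N2-C6 forms and N7-C8 forms, and the product `C[C@@H:6]1[N:2](CC#N)[N:1]=[N:7][C@H:8]1CO` is a ring of five atoms in which C6-C8 and N1-N2 each drop to a single bond.

What would you say about the energies from the drawing alone? A forecaster who saw only the structures expected a slow cycloaddition onto an isolated alkene. The forecaster reasoned that the cyano group should pull electron density from the azide and take something off the barrier. It reasoned that two substituents on the double bond should add something back. For the reaction energy the forecaster argued that two pi bonds would be traded for two sigma bonds, so that energy should be released. It thought that the ring and the substituents on both carbons would hold back part of that release.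

Now you need a convention for the energies: unless something else is named, an energy here is an electronic energy at ωB97M-V/def2-TZVP on geometries from B3LYP-D3(BJ)/def2-SVP in the gas phase, and a barrier is counted from the separated molecules. How high is the saddle point, then? The calculation finds an 18.0 kcal/mol barrier in electronic energy above the separated molecules at ωB97M-V/def2-TZVP//B3LYP-D3(BJ)/def2-SVP in the gas phase. Concerning that height, the blind forecast of 22.0 kcal/mol for the barrier in electronic energy above the separated molecules at ωB97M-V/def2-TZVP//B3LYP-D3(BJ)/def2-SVP in the gas phase lies 4.0 kcal/mol over the calculated value. The product side shows a reaction energy in electronic energy between the separate, relaxed molecules of the two sides at ωB97M-V/def2-TZVP//B3LYP-D3(BJ)/def2-SVP in the gas phase that comes to -37.7 kcal/mol. The blind forecast of -30.0 kcal/mol for the reaction energy in electronic energy between the separate, relaxed molecules of the two sides at ωB97M-V/def2-TZVP//B3LYP-D3(BJ)/def2-SVP in the gas phase lies 7.7 kcal/mol over the calculated value.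

That was the bare electronic energy; walk with me through the other kinds. With zero-point energy you get a 19.2 kcal/mol barrier in electronic energy with zero-point energy above the separated molecules at ωB97M-V/def2-TZVP//B3LYP-D3(BJ)/def2-SVP in the gas phase. The next kind gives an 18.6 kcal/mol barrier in enthalpy above the separated molecules at ωB97M-V/def2-TZVP//B3LYP-D3(BJ)/def2-SVP in the gas phase. And free energy? Here going from electronic energy to free energy (harmonic, 1 atm) at B3LYP-D3(BJ)/def2-SVP in the gas phase raises the barrier, counted from the separated molecules, by 13.8 kcal/mol, and the same saddle point is quoted as a 31.8 kcal/mol barrier in free energy (harmonic, 1 atm) above the separated molecules at ωB97M-V/def2-TZVP//B3LYP-D3(BJ)/def2-SVP in the gas phase. What is the treatment of low modes after Grimme? Each vibration's entropy is placed between that of a harmonic oscillator and that of a free rotor, closer to the rotor the softer the vibration, while zero-point energy and enthalpy stay harmonic. Treated this way, the step has a 32.5 kcal/mol barrier in free energy (low modes after Grimme, 1 atm) above the separated molecules at ωB97M-V/def2-TZVP//B3LYP-D3(BJ)/def2-SVP in the gas phase. Change the standard state as well and it has a 30.6 kcal/mol barrier in free energy (low modes after Grimme, 1 M) above the separated molecules at ωB97M-V/def2-TZVP//B3LYP-D3(BJ)/def2-SVP in the gas phase. With harmonic modes throughout, the computed value is a 29.9 kcal/mol barrier in free energy (harmonic, 1 M) above the separated molecules at ωB97M-V/def2-TZVP//B3LYP-D3(BJ)/def2-SVP in the gas phase.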